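Two bonds have to be made in `[CH2:3]=[N+:5]=[N-:2].c1coc([C:8]#[CH:7])n1>>c1coc([C:8]2=[CH:7][CH2:3][N:5]=[N:2]2)n1`: C3-C7 and N2-C8. C3-N5 drops to a single bond, and C7-C8, drawn triple on the left, stands double on the right. The step drawn here, read from left to right, is a 1,3-dipolar cycloaddition of a diazo compound to an alkyne. Names prove nothing, so read the atoms one by one. In `[CH2:3]=[N+:5]=[N-:2]`, C3 is a carbon with two hydrogens, bonded to N5, which carries the formal positive charge, and N2 at the other end carries the formal negative charge. In `[CH:7]#[C:8]c1ncco1`, C7 holds one hydrogen, and C8 holds the five-membered ring with its oxygen and nitrogen. On the right, C8, C7, C3, N5 and N2 make up a new five-membered ring, C3 keeps both hydrogens, C7 keeps its one, and the formal charges are gone. C8 is now bonded to N2, to C7 and to the other ring. Check the count of atoms: every atom on the left stands again on the right.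

The drawing says nothing about when each bond moves or what the climb costs, and a sceptic asks for terms before accepting a figure. Take them in turn: the level is B3LYP-D3(BJ)/def2-SVP in the gas phase, the energies are given in electronic energy and a barrier is counted from the complex of the two partners, unless something else is named. For the bonds, bond orders are Wiberg bond orders in the IAO basis and charges are IAO charges.

Where does the transition state lie? 26% of the stretch of the path in which the bonds change lies before the transition state. Look there at C3-C7 and N2-C8: at 26% of the stretch of the path in which the bonds change, the electronic energy at B3LYP-D3(BJ)/def2-SVP in the gas phase is 14.1 kcal/mol above the complex of the two partners, with C3-C7 at 2.15 Å (bond order 0.35), N2-C8 at 2.54 Å (0.18). How high is the climb? The calculation gives a 14.1 kcal/mol barrier at B3LYP-D3(BJ)/def2-SVP in the gas phase, in electronic energy, above the complex of the two partners. A second figure stands beside it: a 16.7 kcal/mol barrier at ωB97M-V/def2-TZVP//B3LYP-D3(BJ)/def2-SVP in the gas phase, in electronic energy, above the complex of the two partners.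

Which of the two forming bonds has come further at that point? At the transition state, C3-C7 is further along than N2-C8. How much of their change in bond order has been made there? The two forming bonds have made 25% of their change in bond order at the transition state, on average: by that measure (under 40% early, over 60% late) it is early; where it lies on the way, in per cent of the stretch, is another measure.

Do C3-C7 and N2-C8 change together, or one after the other? Along the path C3-C7 changes before N2-C8. Where does each of them pass the middle of its change? C3-C7 reaches half of its change at 35% of the stretch of the path in which the bonds change, and N2-C8 reaches half of its change at 63% of that stretch. Along the path the bonds change in one stage.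

And what of C3-C7 and N2-C8 near the close of the stretch? At 97% of the stretch of the path in which the bonds change, the electronic energy at B3LYP-D3(BJ)/def2-SVP in the gas phase is 40.6 kcal/mol below the complex of the two partners, with C3-C7 at 1.51 Å (bond order 1.02), N2-C8 at 1.59 Å (0.95). From the point at 97% of that stretch the energy has 13.3 kcal/mol yet to fall to the minimum at the product end of the path. The step has a reaction energy of -53.9 kcal/mol at B3LYP-D3(BJ)/def2-SVP in the gas phase, in electronic energy, between the minima at the two ends of the path.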